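What could the forecaster see, and what stayed hidden? It saw the drawn structures, the list of bonds that change, the method and the medium. It saw no number of the calculation.

What do the structures say? The reactant is `C[CH:3]([C:6]#N)[C:4](=[O:8])[NH:9]N`. C3 carries a methyl group, the cyano carbon C6 and the carbonyl carbon C4. C4 is double-bonded to O8 and bonded to N9, which bears a terminal amino group. The products are `C[CH:3]=[C:4]=[O:8]` and `N#[C:6][NH:9]N`. Between the two pictures N9-C6 forms, C3-C6 breaks and N9-C4 breaks. The drawn single bond C3-C4 rises to a double bond. The cyano group thus stands on carbon in the reactant and on nitrogen in the product. The reacting atoms C3, C4, N9 and C6 make a ring of four atoms at the saddle point.

How did the forecaster reason toward a barrier? The forecaster judged that a four-membered cyclic transition state would be costly. It reasoned, mistakenly, that an in-plane lone pair on the nitrogen could reach the cyano carbon without a twist; in the reactant, the lone pair of this amide-type nitrogen stands out of the amide plane, conjugated with the carbonyl group. It thought that the carbonyl oxygen could take up the double bond developing at its carbon. The forecaster argued, wrongly, that the cyano group should weaken the carbon-carbon bond that is cut; that bond is to the cyano carbon itself, and such bonds are stronger than ordinary carbon-carbon single bonds. It reasoned that the terminal amino group would make the migrating nitrogen somewhat more nucleophilic. With these supposed reliefs counted, the barrier was expected to be high all the same.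

How did it picture the transition state? The forecaster reasoned that the products, one of them a cumulene high in energy, should sit above the reactant. It inferred that the transition state would therefore look like the products. The bond from nitrogen to the carbonyl carbon was expected to be largely broken, and the new bond from nitrogen to the cyano carbon was expected to be far along. From this picture it guessed a length for each of these two bonds.

What does the geometry of the saddle point look like? The calculation gives N9-C6 at 1.48 Å and C3-C6 at 1.94 Å and N9-C4 at 1.79 Å at the transition state.

How far has each bond changed there? A word on definitions comes before the numbers: charges are IAO charges and bond orders are Wiberg bond orders in the IAO basis, at B3LYP-D3(BJ)/def2-SVP on the data set's geometries. On the forming bond, N9-C6 has made 72% of its change in bond order at the transition state. On the two breaking bonds, C3-C6 has made 58% of its change in bond order, and N9-C4 has made 56% of its change in bond order. The calculation adds that C3-C6 and N9-C4 are about equally far along at the transition state. Over all three, on average the three forming and breaking bonds stand at 62% of their change in bond order at the transition state. The calculation also gives a synchronicity of 0.92 at the transition state.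

What of the two bonds that stay in the ketene? The calculation gives a bond order of 1.25 for C3-C4 at the transition state and a bond order of 1.92 for C4-O8.

Where does the charge sit in the ring? The calculation finds C4 with a charge of 0.43 e and C3 with a charge of -0.27 e. Beside them stand C6 with a charge of 0.12 e and N9 with a charge of -0.14 e.

How high is the barrier? The convention for the energies is this: unless something else is named, an energy here is an electronic energy at B3LYP-D3/TZVP in the gas phase, and a barrier is counted from the reactant as the data set optimised it on its own. The saddle point and the energies, at B3LYP-D3/TZVP, come from the RGD1 data set, which assigned the saddle point to this reaction with a trained classifier and reports no path followed from it at a DFT level; ours, on the data set's geometries, are the bond orders and charges, at B3LYP-D3(BJ)/def2-SVP. For the forward step the calculation gives a barrier in electronic energy at B3LYP-D3/TZVP in the gas phase (above the reactant as the data set optimised it on its own) that comes to 88.6 kcal/mol. For the two sides it gives a reaction energy in electronic energy at B3LYP-D3/TZVP in the gas phase (between the molecules of the two sides, each as the data set optimised it on its own) that comes to 46.7 kcal/mol. For the way back it gives a 41.9 kcal/mol reverse barrier in electronic energy at B3LYP-D3/TZVP in the gas phase (above the separate products, each as the data set optimised it on its own).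

What became of the forecast, item by item? On the barrier: the blind forecast of 48.0 kcal/mol for the barrier in electronic energy at B3LYP-D3/TZVP in the gas phase (above the reactant as the data set optimised it on its own) was 40.6 kcal/mol too low. On the position of the transition state: the blind forecast that the transition state would be late holds: this is a late transition state. On the forming bond: the blind forecast of 1.80 Å for N9-C6 at the transition state was 0.32 Å too long. On the bond from nitrogen to the carbonyl carbon: the forecast of 1.90 Å for N9-C4 was 0.11 Å too long, which counts as a hit.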